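Look at the structures with me, the way the forecaster did: `C[n:1]1[n:4][n:8][c:6](CC2OCCO2)[n:9]1>>C[N-:1][N+:9]#[C:6]CC1OCCO1.[N:4]#[N:8]`. The forecaster thought straight away that this ring would unzip and send the N4 and N8 pair off as dinitrogen. The step drawn here, read from left to right, is a loss of dinitrogen from a 2,5-disubstituted tetrazole to a nitrile imine.

Now read the drawing for yourself. What do you see on the left? A five-membered ring of four nitrogens and one carbon. N1 carries the methyl group, and C6 carries a methylene that leads on to a second five-membered ring with two oxygens. N1 is bonded to N4 and N9, while C6 is bonded to N8 and N9. Two ring bonds break, C6-N8 and N1-N4. On the right you have N1 joined to N9, a triple bond drawn between N9 and C6, a formal negative charge on N1 and a formal positive charge on N9.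

What should all of this cost? The forecaster reasoned that the groups on the ring would do little electronically. It argued that the methylene should insulate the ring from the oxygen-bearing ring beyond it. The forecaster expected the barrier to come from the cost of giving up the ring and making a high-energy dipole, and it thought the strong triple bond of dinitrogen would offset that only in part.

And the look of the saddle point? The forecaster reasoned that a step running uphill in electronic energy should have a late transition state, with both breaking bonds well stretched and the dinitrogen unit largely formed. Where would each bond stand? The forecaster judged N1-N4 to be the weaker bond, and it expected that bond to stretch further than C6-N8. The forecaster thought C6-N8 would keep more residual overlap.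

Now let the calculation speak. Barriers are counted from the reactant at its lowest located minimum; unless something else is named they are given in electronic energy, in the gas phase, at ωB97M-V/def2-TZVP//B3LYP-D3(BJ)/def2-SVP. Start with the two sides of the equation, where the calculation has a reaction energy in electronic energy between the separate, relaxed molecules of the two sides at ωB97M-V/def2-TZVP//B3LYP-D3(BJ)/def2-SVP in the gas phase that comes to 25.6 kcal/mol. How high is the climb? The computed saddle point stands at a barrier of 49.7 kcal/mol in electronic energy above the reactant at its lowest located minimum at ωB97M-V/def2-TZVP//B3LYP-D3(BJ)/def2-SVP in the gas phase. The blind forecast of 45.0 kcal/mol for the barrier in electronic energy above the reactant at its lowest located minimum at ωB97M-V/def2-TZVP//B3LYP-D3(BJ)/def2-SVP in the gas phase was 4.7 kcal/mol too low.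

What kind of point is this? The optimised structure has a single imaginary frequency of 435i cm-1, and the path runs in one stage. Of the stretching of the two breaking bonds in the imaginary mode, C6-N8 makes up 84%.

Take the carbon-nitrogen bond. Along the path you find C6-N8 measuring 1.36 Å at the reactant end of the path, and then C6-N8 measuring 1.79 Å at the transition state. The forecast of 2.05 Å for C6-N8 was 0.26 Å too long. Turn to the other breaking bond, which has N1-N4 measuring 1.32 Å at the reactant end of the path, and then N1-N4 measuring 2.17 Å at the transition state. For this nitrogen-nitrogen distance, the forecast of 2.20 Å for N1-N4 was 0.03 Å too long, which counts as a hit.

By bond order is meant the Wiberg bond order in the IAO basis, by charge the IAO charge, at B3LYP-D3(BJ)/def2-SVP. Charge comes first: at the methylated nitrogen you find N1 with a charge of 0.15 e at the reactant end of the path, and then N1 with a charge of -0.19 e at the transition state. How far have the bonds come? The saddle point has a C6-N8 bond order of 0.54 and an N1-N4 bond order of 0.33. Beside them stand a C6-N9 bond order of 1.86 and an N4-N8 bond order of 2.51. C6-N8 has covered 60% of the way to its product bond order, and N1-N4 has covered 75% of the way to its product bond order. On average the two breaking bonds stand at 68% of their change in bond order, with a synchronicity of 0.89 at the transition state. The blind forecast that the transition state would be late holds: the saddle point is late.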